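Which bonds have to be broken and made in `C[Si](C)(C)C[C:7]1=[CH:2][C@H:8](C)[N:6]=[N:4][CH2:5]1>>C[Si](C)(C)C[C:7](/[CH:2]=[CH:8]\C)=[CH2:5].[N:4]#[N:6]`, and what stands at each reacting atom?

As drawn, from left to right, this step is a retro-Diels-Alder loss of dinitrogen from a 3,6-dihydropyridazine to a diene.

Two bonds break, C8-N6 and C5-N4, and no pair of atoms that is unbonded in the reactant becomes bonded. What is new on the product side lies in bonds already present: C8-C2 rises to a double bond, C7-C5 rises to a double bond, C2-C7 drops to a single bond, and N4-N6 rises to a triple bond. The reactant `C[C@H:8]1[CH:2]=[C:7](C[Si](C)(C)C)[CH2:5][N:4]=[N:6]1` is a six-membered ring, read round as C7, C2, C8, N6, N4, C5. C8 is a stereocentre bearing a methyl group and one hydrogen. C5 is a methylene carbon, C2 carries one hydrogen, and C7 carries the trimethylsilylmethyl group. Two molecules stand on the product side. One is dinitrogen `[N:4]#[N:6]`, made up of N4 and N6. The other is the open-chain diene `[CH2:5]=[C:7](/[CH:2]=[CH:8]\C)C[Si](C)(C)C`, whose four-carbon chain runs C5, C7, C2, C8. In it C5 is a terminal methylene, and C8 is an alkene carbon with its methyl group drawn cis to C7 across C8-C2.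

Only the level of the energy changes: the geometries are those of B3LYP-D3(BJ)/def2-SVP; the comparison is of electronic energies in the gas phase; by reaction energy is meant the difference between the separate, relaxed molecules of the two sides. From B3LYP-D3(BJ)/def2-SVP to B3LYP-D3(BJ)/def2-TZVP this step's reaction energy goes from -25.7 kcal/mol to -32.4 kcal/mol, a shift of -6.7 kcal/mol. Over 345 counted steps of this class, the median shift is -6.1 kcal/mol and eight of ten fall between -6.6 kcal/mol and -5.5 kcal/mol; among those counted, this step lies under that span. On a further step of the class, the class's rule gives its reaction energy at B3LYP-D3(BJ)/def2-TZVP as the one at B3LYP-D3(BJ)/def2-SVP less 6.1 kcal/mol; the margin is 0.6 kcal/mol, that span's farthest reach from its median; that margin is on the change of level alone. Worked on this step, -25.7 kcal/mol less 6.1 kcal/mol makes -31.8 kcal/mol; the calculation at B3LYP-D3(BJ)/def2-TZVP has -32.4 kcal/mol, 0.6 kcal/mol away, inside the margin; since the margin is the span's longer side, a step beyond the end nearer the median can still lie inside it.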